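`C[S@@:6](=[O:3])[C@H:8]1CC[CH2:7]1`

One bond has to be made, H7-O3, and two have to be broken, H7-C7 and C8-S6, on this labelled scheme: `C[S@@:6](=[O:3])[C@H:8]1CC[CH2:7]1>>C[S:6][OH:3].C1C[CH:7]=[CH:8]1`. The step drawn here, read from left to right, is a sulfoxide syn elimination.

The starting molecule, `C[S@@:6](=[O:3])[C@H:8]1CC[CH2:7]1`, is a sulfoxide with two carbon groups on sulfur. S6 carries a methyl group, the oxygen O3 and the ring carbon C8, and it is drawn as a stereocentre. The ring is a cyclobutane: four saturated carbons, with the sulfur as its one substituent. Besides S6, C8 bears a single hydrogen and two ring neighbours. One of those neighbours is C7, a methylene carbon, and H7 is one of its two hydrogens. The other neighbour of C8 is an unlabelled methylene carbon, and neither it nor the fourth ring carbon has a bond that changes. No atom carries a formal charge as drawn, on either side of the scheme. The reacting atoms make a short chain: O3 on S6, S6 on C8, C8 on C7, C7 on H7. H7 stands at one end of that chain and O3 at the other.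

The molecule splits in two. One fragment is `C[S:6][OH:3]`, methanesulfenic acid, in which O3 now bears the former H7 and S6 holds the methyl group and O3, with no ring carbon. The other is `[CH:7]1=[CH:8]CC1`, cyclobutene. S6-O3 drops to a single bond and C7-C8 rises to a double bond, each of these two carbons now bears one hydrogen, and the ring stays four-membered.

Gas phase, electronic energies, barriers from the reactant at its lowest located minimum; the geometries come from B3LYP-D3(BJ)/def2-SVP. This step's barrier is 26.5 kcal/mol at B3LYP/def2-SVP and 27.5 kcal/mol at B3LYP-D3(BJ)/def2-SVP: it moves by +1.0 kcal/mol. Of its class 48 steps are computed alike: for them that move has a median of +0.7 kcal/mol, and eight of ten lie between -0.3 kcal/mol and +1.4 kcal/mol: this step lies inside that span. For a next step of this class computed alike: add the class's median to the barrier at B3LYP/def2-SVP and allow for 1.0 kcal/mol: in eight of ten or more of these steps the sum lay that near the barrier at B3LYP-D3(BJ)/def2-SVP. This step's own sum, 27.2 kcal/mol, misses its barrier at B3LYP-D3(BJ)/def2-SVP by 0.3 kcal/mol: within the allowance; without the median added the miss is 1.0 kcal/mol; this step is itself among the 48 steps counted. Oxidised sulfur needs a larger basis than def2-SVP. B3LYP-D3(BJ)/def2-SVP puts this step's barrier too low: on the same geometries ωB97M-V/def2-TZVP gives 39.8 kcal/mol.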